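The forecaster thought at once of an alkyl group shifting from one carbon to another along a ketene. The reactant is `C[C:3](C)([C:9](O)=[C:7]=O)[CH2:1]C` and the product is `C[C:3](C)=[C:9](O)[C:7](=O)[CH2:1]C`.

Which bonds change? Reading the two drawings side by side, C1-C3 breaks and C1-C7 forms. C1 is the methylene carbon of the ethyl group. C3 carries two methyl groups, C9 carries the hydroxyl group, and C7 is the carbon doubly bonded to oxygen. C9-C7 drops to a single bond, and C9-C3 rises to a double bond. The four reacting atoms C1, C3, C9 and C7 form a ring at the saddle point.

What would set the height of the barrier? The forecaster reasoned that C7 would attract the migrating carbon together with its bonding pair. It reasoned that the two methyl groups on C3 would support positive character there as the old bond stretched. The hydroxyl group on C9 was expected to feed electrons into the growing double bond. The forecaster argued that breaking a carbon-carbon single bond in a ring of four atoms should be costly, and it expected these helpers to bring the cost below what such shifts would otherwise demand.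

Where would the migrating carbon stand? The forecaster pictured C1 roughly between its old and its new partner, and it expected the forming bond to be somewhat the longer of the two.

What look would the transition state have? The forecaster reasoned that a strong release of energy should pull it toward the reactant side, and that the heavy demand for bond breaking should pull it the other way. The forecaster concluded that it would be central.

What does the geometry of the saddle point look like? The calculation gives lengths of 2.27 Å for C1-C3 and 2.09 Å for C1-C7 at the transition state. The guess that the forming bond would be the longer of the two does not hold.

What is meant by the electronic quantities? In what comes next, by bond order is meant the Wiberg bond order in the IAO basis, by charge the IAO charge, at B3LYP-D3(BJ)/def2-SVP on the data set's geometries. The calculation gives a C1-C3 bond order of 0.38 at the transition state and a C1-C7 bond order of 0.42. For the two bonds inside the ring that stay, it gives a C9-C7 bond order of 1.44 and a C9-C3 bond order of 1.19. On how much of each change is made: C1-C3 has made 62% of its change in bond order, and C1-C7 has made 42% of its change in bond order. On average the two forming and breaking bonds stand at 52% of their change in bond order.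

How is the charge spread over the ring? The calculation puts -0.33 e on C1, 0.29 e on C7 and 0.15 e on C3.

On what footing do the energies stand? For all of them, the level is B3LYP-D3/TZVP in the gas phase and the energies are given in electronic energy, unless something else is named; a barrier is counted from the reactant as the data set optimised it on its own. The RGD1 data set reports no path followed from this saddle point at a DFT level; it assigned the saddle point to this reaction with a trained classifier; the energies, at B3LYP-D3/TZVP, are the set's own, and the bond orders and charges are ours, at B3LYP-D3(BJ)/def2-SVP on the set's geometries. The data set lists this step in the opposite direction: the side told here as the reactant is the one that it lists as the product, and the barrier told here is counted from the data set's own energies of the saddle point and of that side.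

How high is the barrier? The calculation gives a 66.1 kcal/mol barrier in electronic energy at B3LYP-D3/TZVP in the gas phase (above the reactant as the data set optimised it on its own).

How do the two sides compare in energy? The calculation gives a reaction energy in electronic energy at B3LYP-D3/TZVP in the gas phase (between the molecules of the two sides, each as the data set optimised it on its own) that comes to -21.3 kcal/mol. For the way back it gives a reverse barrier of 87.4 kcal/mol in electronic energy at B3LYP-D3/TZVP in the gas phase (above the product as the data set optimised it on its own).

Now the verdicts, item by item. On the barrier: the blind forecast of 38.0 kcal/mol for the barrier in electronic energy at B3LYP-D3/TZVP in the gas phase (above the reactant as the data set optimised it on its own) came out 28.1 kcal/mol too low.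

On the breaking bond: the blind forecast of 2.05 Å for C1-C3 at the transition state came out 0.22 Å too short.

On the forming bond: the forecast of 2.15 Å for C1-C7 came out 0.06 Å too long, which counts as a hit.

On the look of the saddle point: the blind forecast that the transition state would be central holds: this is a central transition state.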